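Which groups sit on the reacting atoms? Read them off the reaction as drawn: `FC(F)(F)[C:4]1=[CH:2][C@H:6](c2ccccc2Cl)[O:7]1>>FC(F)(F)[C:4](/[CH:2]=[CH:6]/c1ccccc1Cl)=[O:7]`. As drawn, from left to right, this step is a four-electron ring opening of a 2H-oxete. Start at C4: you see that it carries the trifluoromethyl group and no hydrogen. Its neighbour C2 carries a single hydrogen. And C6? It carries one hydrogen and an ortho-chlorophenyl group, and it is the one stereocentre of the reactant. O7 has no substituent of its own and is bonded to both C4 and C6. How large is the ring of the reactant? It has four members, three carbons and one oxygen, with a carbon-carbon double bond inside it. Now, which bonds change? O7-C6 breaks, and the ring is open. O7-C4 rises to a double bond. C4-C2 drops to a single bond. C2-C6 rises to a double bond. What do you have on the right-hand side, then? You have an open-chain trifluoromethyl ketone with C4 as its carbonyl carbon. Its alkene is drawn trans: the ortho-chlorophenyl group on C6 and the carbonyl carbon on C2 stand on opposite sides of it. C6, now an alkene carbon, is no stereocentre in the product. The barriers told here are electronic energies, all at B3LYP-D3(BJ)/def2-SVP; nothing was optimised in a solvent model: the gas-phase geometries are kept, and the energy in such a model is computed on them as they are; as its zero a barrier has the reactant at its lowest located minimum. This step's barrier stands at 17.1 kcal/mol in the gas phase and at 14.1 kcal/mol in a conductor-like polarizable continuum model of acetonitrile: the change of medium shifts the barrier by -3.0 kcal/mol. Across the 318 steps counted in this class, a median shift of -1.7 kcal/mol is found, and a span of -2.4 kcal/mol to -0.8 kcal/mol for eight of ten; this step is one of the counted; it lies below that span. When a further step of the class is taken up, the class's rule gives that step's barrier in the conductor-like model of acetonitrile as the one in the gas phase less 1.7 kcal/mol, the margin being 0.9 kcal/mol, the farthest that the span runs from its median; the margin takes up the spread of the shift: how near a continuum model comes to a real solvent is another matter; at 0.9 kcal/mol the margin is over half of the median's 1.7 kcal/mol: the rule says which way the barrier shifts rather than how far. Carried out on this step, the rule gives 17.1 kcal/mol less 1.7 kcal/mol, that is 15.4 kcal/mol; in the conductor-like model of acetonitrile the calculation finds 14.1 kcal/mol; the two lie 1.3 kcal/mol apart, outside the margin; the barrier in the gas phase, left as it is, lies 3.0 kcal/mol from the value computed in the conductor-like model of acetonitrile.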